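The bonds to be made and broken in this step are read from the labelled reaction `C[C:9]#[N+:5][O-:2].c1coc([C:3]#[N:6])n1>>C[c:9]1[n:5][o:2][c:3](-c2ncco2)[n:6]1`. The step drawn here, read from left to right, is a 1,3-dipolar cycloaddition of a nitrile oxide to a nitrile. Two bonds form, C9-N6 and O2-C3, and no bond breaks outright in the drawing. The nitrile oxide `C[C:9]#[N+:5][O-:2]` is a chain of three reacting atoms: C9 carries a methyl group and is triple-bonded to N5, which bears a formal positive charge, and N5 is singly bonded to O2, which bears a formal negative charge. The nitrile `c1coc([C:3]#[N:6])n1` contains the cyano group, with C3 triple-bonded to N6. C3 is attached to an oxazole ring, a five-membered ring of three carbons, one oxygen and one nitrogen, at the ring carbon lying between the ring oxygen and the ring nitrogen. That ring holds none of the reacting atoms, and none of its bonds stands among those that change. The carbon end of the nitrile oxide, C9, bonds to the nitrile nitrogen N6, and the oxygen end, O2, bonds to the nitrile carbon C3. C9-N5 and N6-C3 each drop to a double bond in a Kekulé drawing of the product, while N5-O2 is drawn single on both sides. At the saddle point the reacting atoms C9, N5, O2, C3 and N6 form a ring of five atoms. The product `C[c:9]1[n:5][o:2][c:3](-c2ncco2)[n:6]1` contains a new five-membered ring and carries no formal charges; in that ring C9 bears the methyl group and C3 bears the oxazole ring. Counted from the separated molecules: electronic energies, gas phase, geometries from B3LYP-D3(BJ)/def2-SVP throughout. The barrier of this step: 10.1 kcal/mol at B3LYP-D3(BJ)/def2-SVP; 12.6 kcal/mol at ωB97M-V/def2-TZVP; the move, +2.5 kcal/mol. Eight of ten of the 63 steps of its class computed alike show a move between +3.1 kcal/mol and +4.5 kcal/mol, with a median of +3.8 kcal/mol: this step lies under the lower end of that span. Add the class's median to a barrier at B3LYP-D3(BJ)/def2-SVP: in eight of ten or more of these steps the sum lay within 0.7 kcal/mol of the barrier at ωB97M-V/def2-TZVP; on a next step of the class allow for as much. This step's own sum, 13.9 kcal/mol, misses its barrier at ωB97M-V/def2-TZVP by 1.3 kcal/mol: more than the allowance; without the median added the miss is 2.5 kcal/mol; this step is one of the 63 steps counted.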